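As drawn, `C[C:2]([CH3:9])=[CH:6]/[C:4](C)=[N:5]/c1cc(F)cc(F)c1>>C[C:2](=[CH2:9])/[CH:6]=[C:4](/C)[NH:5]c1cc(F)cc(F)c1` places two methyl groups on C2, a third methyl group on C4 and a phenyl ring on N5, and that ring carries two fluorine atoms, each meta to N5. The step drawn here, read from left to right, is a [1,5] sigmatropic shift of hydrogen from a methyl group, cis to the imine carbon and facing the lone pair of nitrogen, to the nitrogen of a 1-azadiene, giving a dienamine. The left-hand molecule is an imine with a further double bond attached at its carbon: C4-N5 is drawn double, C2-C6 is drawn double, and a single bond joins C6 to C4. In this structure N5 carries no hydrogen. The atom that changes partner is H9, which stands on C9, the carbon of one of the two methyl groups on C2. The right-hand molecule is an isomer of the left-hand one, and the two atoms that H9 passes between lie at the ends of the five-atom chain C9, C2, C6, C4, N5. On the product side H9-N5 is new, and H9-C9 is gone. C9-C2 rises to a double bond, and C6-C4 rises to a double bond. C2-C6 drops to a single bond, and C4-N5 drops to a single bond. C9, a methyl carbon on the left, is a methylene end on the right, with two hydrogens in place of three. Nitrogen N5 on the right is an amine nitrogen attached at one terminus of the new diene unit, whose other terminus is C9. A single level serves throughout, B3LYP-D3(BJ)/def2-SVP in the gas phase, for geometries and harmonic frequencies too; the two reaction energies told here are taken between the reactant and the product, each at its lowest located minimum, as the product side's energy less the reactant side's; in this class one molecule becomes another; 298.15 K, every species an ideal gas at 1 atm; the entropy term means minus the temperature times the entropy of the product side less that of the reactant side, so lost entropy shows as a plus. In electronic energy the reaction energy is 3.6 kcal/mol, in free energy 5.5 kcal/mol: this step's correction comes to +1.9 kcal/mol. The entropy term alone comes to +1.2 kcal/mol: as many molecules leave as entered, and what changes is mostly vibration; the rest of the correction, +0.7 kcal/mol, is zero-point energy and thermal enthalpy. Across all classes, over 17,607 computed steps in which one molecule becomes another (none larger than 26 non-hydrogen atoms), the corrections have their median at +0.1 kcal/mol; -1.6 kcal/mol to +3.1 kcal/mol holds four in five; a step of an unknown class can go by the rule by the count of molecules: its electronic reaction energy alone, with a margin of 3.0 kcal/mol. +1.1 kcal/mol is the median correction of 193 counted steps of this one class; four in five of them lie from +0.3 kcal/mol to +1.9 kcal/mol; this step's own correction lies at the upper end of that range. For a further step of the class: add 1.1 kcal/mol to its electronic reaction energy to obtain the one in free energy; margin 0.8 kcal/mol (how far that range reaches from its median: at least four in five of the counted steps stay within that margin); the margins told here describe the correction's spread, not the reaction energy's accuracy; 0.8 kcal/mol on a median correction of 1.1 kcal/mol: more than half: what the class adds for a further step is the direction of the correction more than a number. This step by the count of molecules: 3.6 kcal/mol unchanged, against 5.5 kcal/mol from the calculation, a gap of 1.9 kcal/mol, inside the count's margin of 3.0 kcal/mol. The class's rule, worked likewise: 3.6 kcal/mol plus 1.1 kcal/mol gives 4.7 kcal/mol, and that lies 0.8 kcal/mol from the computed 5.5 kcal/mol, inside the class's margin of 0.8 kcal/mol; here the class's rule comes nearer.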